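The bonds to make and break in `CC(C)Oc1cc[c:9](-[c:6]2[n:5][o:3][c:4](=O)[o:8]2)cn1>>CC(C)Oc1cc[c:9]([N:5]=[C:6]=[O:8])cn1.O=[C:4]=[O:3]` are these: C9-N5 forms, and C9-C6, N5-O3 and C4-O8 break. As drawn, from left to right, this step is a loss of carbon dioxide from a dioxazolone to an isocyanate (the Lossen type).

The starting material, `CC(C)Oc1cc[c:9](-[c:6]2[n:5][o:3][c:4](=O)[o:8]2)cn1`, is one molecule built on a pyridine ring. The ring carbon next to the ring nitrogen carries an isopropoxy group through its oxygen. The other substituent on the pyridine is a five-membered ring. C9, the pyridine carbon para to the isopropoxy group, carries that ring through C6. Going round from C6, the ring atoms are N5, O3, C4 and O8, and O8 is bonded back to C6. C6 has a double bond to N5 and single bonds to C9 and O8. C4 has single bonds to O3 and O8 and a double bond to a carbonyl oxygen that bears no label. Neither C6 nor N5 carries hydrogen. C9 has two ring carbons as neighbours, each with one hydrogen, and one of those is bonded to the ring nitrogen.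

The right side holds two molecules. `CC(C)Oc1cc[c:9]([N:5]=[C:6]=[O:8])cn1` is the isocyanate, with the pyridine carbon C9 now bonded to N5 and a chain of N5, C6 and O8 linked by double bonds. C6-O8 rises to a double bond. `O=[C:4]=[O:3]` is the carbon dioxide, with C4 at its centre, holding O3 and the carbonyl oxygen. O3-C4 rises to a double bond.

By reaction energy is meant the difference between the separate, relaxed molecules of the two sides; the two levels differ in how the energy is computed, not in the structures: the geometries are those of B3LYP-D3(BJ)/def2-SVP; all energies are electronic energies in the gas phase. For this step the calculation gives a reaction energy of -42.9 kcal/mol at B3LYP/def2-SVP and of -39.4 kcal/mol at B3LYP-D3(BJ)/def2-SVP; the shift is +3.5 kcal/mol. For this class (256 counted steps), the shift has a median of +3.5 kcal/mol, eight of ten from +3.2 kcal/mol to +4.2 kcal/mol; this step, one of those counted, lies inside that span. For a further step in this class, its reaction energy at B3LYP/def2-SVP plus 3.5 kcal/mol stands for the one at B3LYP-D3(BJ)/def2-SVP, give or take 0.7 kcal/mol, as far as that span reaches from the median; it is the shift's spread that the margin measures: how near either level comes to the true value is another matter. On this step -42.9 kcal/mol plus 3.5 kcal/mol gives -39.4 kcal/mol, which is the value computed at B3LYP-D3(BJ)/def2-SVP to the tenth.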